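Which bonds have to be made and broken in `C[C:7]1(C)[S:6][CH:1]=[CH:5][CH:9]=[C:4]1C(F)(F)F>>C[C:7](C)=[C:4](C(F)(F)F)/[CH:9]=[CH:5]\[CH:1]=[S:6]`? Between atoms that were apart, none is made, and S6-C7 is the one that breaks. As drawn, from left to right, this step is a six-electron ring opening of a 2H-thiopyran, in which the bond from sulfur to the saturated ring carbon breaks, to an open-chain thiocarbonyl compound with a cis middle double bond. What do you have on the left? You have a six-membered ring of S6, C1, C5, C9, C4 and C7. C7 is the saturated ring carbon: it carries two methyl groups and is bonded to S6 and C4. C4 carries the trifluoromethyl group, and C1, C5 and C9 each carry one hydrogen. The ring holds two double bonds, C5-C1 and C4-C9, joined through C9-C5. What happens to them as S6-C7 breaks? C5-C1 drops to a single bond, and C4-C9 drops to a single bond. S6-C1 rises to a double bond, C9-C5 rises to a double bond, and C7-C4 rises to a double bond. What is new on the right? You now have an open chain, with S6 as a terminal thiocarbonyl sulfur on C1 and C7 as an alkene carbon bearing its two methyl groups at the other end. In this class one molecule passes through the saddle point; level, geometries and harmonic frequencies: B3LYP-D3(BJ)/def2-SVP, gas phase; both barriers count from the reactant at its lowest located minimum. Vibrations keep half a quantum each even at absolute zero: the zero-point energy; its change on the way to the saddle point goes into the barrier. This step's barrier: 24.8 kcal/mol in electronic energy, 23.3 kcal/mol with zero-point energy; the correction is -1.5 kcal/mol. Four in five of 53 counted steps of the class show a correction from -1.5 kcal/mol to -1.2 kcal/mol, median -1.4 kcal/mol; this step's correction lies at the lower end of that range. To estimate a further step of this class, take 1.4 kcal/mol off its electronic barrier and expect to be within 0.2 kcal/mol, as for at least four in five counted steps. Here: 23.4 kcal/mol with the median correction, 23.3 kcal/mol by the calculation: 0.1 kcal/mol apart, inside the margin. This step's electronic barrier is better taken from ωB97M-V/def2-TZVP, which on the same geometries gives 31.9 kcal/mol.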